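Which bonds have to be made and broken in `CN1[CH2:3][CH:7]=[C:1](Br)[CH2:6]1>>Cn1[cH:3][cH:7][c:1](Br)[cH:6]1.[H][H]`? One bond forms, H3-H6, and two break, H3-C3 and C6-H6. Now read the reactant, `CN1[CH2:3][CH:7]=[C:1](Br)[CH2:6]1`, atom by atom. You have a five-membered ring of one nitrogen and four carbons. The nitrogen carries a methyl group and is joined to C3 and C6, two methylene carbons. C3 is joined to C7, C7 is joined to C1 by the one double bond of the ring, and C1, which bears the bromine, is joined to C6. That closes the ring.

What leaves? H3 comes off C3, H6 comes off C6, and the two depart as one molecule of dihydrogen, `[H][H]`. Where do those two hydrogens start? C3 and C6 stand on either side of the nitrogen, so the two hydrogens come from carbons that are not bonded to each other. C3 and C6 each keep one hydrogen.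

And what happens to the double bonds of the ring? C3-C7 rises to a double bond, C1-C6 rises to a double bond, and C7-C1 drops to a single bond. Count them: the ring of the reactant has one double bond, and the ring of the product, `Cn1[cH:3][cH:7][c:1](Br)[cH:6]1`, has two as drawn. The nitrogen keeps its methyl group, C1 keeps its bromine, and the ring still has five atoms. All of these changes belong to one step with one saddle point. How high is it?

No structure was relaxed in a solvent: each number there rests on single points at the gas-phase geometries and is set against the gas phase; energies are electronic, at B3LYP-D3(BJ)/def2-SVP, the barrier counted from the minimum at the reactant end of the path; 0.5 kcal/mol or less counts as about the same. For this step the calculation finds a barrier of 46.7 kcal/mol in the gas phase. The conductor-like model lowers the barrier by 1.2 kcal/mol in acetonitrile and lowers it by 0.7 kcal/mol in toluene. SMD lowers the barrier by 1.0 kcal/mol in acetonitrile and lowers it by 0.3 kcal/mol in toluene: the second counts as about the same as in the gas phase. The conductor-like model and SMD lie within 0.5 kcal/mol of each other in the barrier, for each solvent. The charges are IAO charges. The named atoms are the ring carbons C1, C6, C3 and C7, with H6 on C6 and H3 on C3, and at them H3-H6 forms, H3-C3 and C6-H6 break, C3-C7 and C1-C6 rise to double bonds, and C7-C1 drops to a single bond. At the transition state the named atoms bear 0.22 e less charge, signs aside, than at the reactant end of the path. In every 100 steps computed alike whose named atoms bear over 0.10 e less charge, signs aside, at the transition state, acetonitrile in the conductor-like model lowers the barrier in 31, raises it in 32 and leaves it about the same in 37: this step belongs to the 31 with the lower barrier; in SMD acetonitrile lowers this step's barrier.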